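`CCC(=O)N1N=C(c2ccc(F)cc2)C[C@@H]1c1cc[c:3]([Br:4])cc1.[Cu:1]<-1([N:2]2C(=O)CCC2)<-[n]2ccccc2-c2cccc[n]21`

The organic partner is an aryl bromide: Br4 sits on carbon C3 of a benzene ring, and the para carbon of that ring is bonded to a five-membered pyrazoline ring bearing a propanoyl group on nitrogen and a fluorophenyl group on the imine carbon. The step in question reads `CCC(=O)N1N=C(c2ccc(F)cc2)C[C@@H]1c1cc[c:3]([Br:4])cc1.[Cu:1]<-1([N:2]2C(=O)CCC2)<-[n]2ccccc2-c2cccc[n]21>>[Cu:1]<-1([Br:4])([c:3]2ccc([C@@H]3N(C(CC)=O)N=C(C3)c3ccc(cc3)F)cc2)(<-[n]2ccccc2-c2cccc[n]21)[N:2]1C(=O)CCC1`. The aryl halide is not yet bound to Cu1 at the start, and its approach is part of the climb. The two drawn molecules lie together as a single complex at the start. In the starting complex Cu1 bears bipyridine and a deprotonated pyrrolidinone. Arrows in the drawing mark ligands that give both electrons of the bond. The drawing shows an oxidative addition of an aryl halide to a neutral copper complex. As drawn, Cu1-C3 and Cu1-Br4 form while C3-Br4 breaks. Both energies and geometries stem from the neural network potential OrbMol v2. All three points were computed with paired spins, as a singlet.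

The forecaster was given the drawing, the kind of step, the method and a note on the starting form, and no number. The forecaster read Cu1 as a closed-shell centre that had to surrender electrons from a low-lying d shell, and it took the step to be costly and uphill. It credited the anionic N2 and the neutral bipyridine with making Cu1 about as electron-rich as such a complex gets, and it saw the bipyridine bending the geometry away from linear, which prepared the metal for attack on C3-Br4. The remote para substituent looked like a weak perturbation, so it treated the ring as a plain aryl bromide with little activation. It judged bromide a poorer partner than iodide, and it reasoned that the contact between arene and complex had to be lost on the way up, which added a little to its barrier. It weighed the gains of Cu1-C3 and Cu1-Br4 against the strained high-valent metal and placed the final form uphill by a moderate margin. It pictured the saddle point as three-centred and fairly late, given the uphill step, with Cu1-C3 almost formed and C3-Br4 well stretched.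

OrbMol v2 imitates ωB97M-V/def2-TZVPD; a small network trained at that level on like steps corrected the electronic energies. Zero-point energy is left out of the electronic energies. Gas-phase electronic energy is meant, measured from the starting minimum. The step climbs over a 33.9 kcal/mol barrier. The barrier counts from one arrangement and conformer of the partners, and a lower one is not ruled out. The guess for the barrier, 31.0 kcal/mol, proved 2.9 kcal/mol too low. Counted from the start, the final form is 29.0 kcal/mol higher. The guess for end minus start, 12.0 kcal/mol, was 17.0 kcal/mol too low. Cu1-C3 is 1.99 Å at the transition state and 1.89 Å at the end. The guess for Cu1-C3 in the transition structure, 1.98 Å, lay 0.01 Å too short. At the saddle point Cu1-Br4 is 2.34 Å, at the end 2.30 Å. Cu1-N2 is 1.97 Å in the transition structure and 1.89 Å at the end. The angle C3-Cu1-Br4 is 63° in the transition structure and 88° at the end. At the transition state the angle N2-Cu1-C3 is 96°, at the end 84°. C3-Br4 goes from 1.90 Å through 2.29 Å in the transition structure to 2.91 Å. The guess of 2.25 Å for C3-Br4 in the transition state proved 0.04 Å too short. One nitrogen of the chelating ligand is held only loosely by copper once this step has ended.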